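In `C/[N:5]=[C:9](\c1ccc(-c2ccc(F)cc2)cc1)[N:4]=[N+:8]=[N-:6]>>C[n:5]1[c:9](-c2ccc(-c3ccc(F)cc3)cc2)[n:4][n:8][n:6]1` one bond has to be made, N5-N6, and as drawn none has to be broken. As drawn, from left to right, this step is an azide-tetrazole ring closure. The reactant is built around C9, which carries three groups: N5 through a double bond, N4 through a single bond, and an aryl group through a carbon-carbon single bond. N5 is an imine nitrogen and bears a methyl group. N4 starts the azide chain of N4, N8 and N6, drawn with double bonds between neighbouring atoms, a formal positive charge on the central N8 and a formal negative charge on the terminal N6. The aryl group is a biphenyl unit: one benzene ring is joined to C9, and para to that link stands a second benzene ring, which bears one fluorine atom para to the bond between the rings. None of the atoms of this unit is among the labelled atoms. The two ends that have to meet are N5 and N6, linked to each other through C9, N4 and N8. N5-C9, a double bond in the reactant, drops to a single bond, and C9-N4 gains double-bond character. N8-N6, double in the reactant, also stands among the bonds that change, and N4-N8 drops from a double to a single bond. The product `C[n:5]1[n:6][n:8][n:4][c:9]1-c1ccc(-c2ccc(F)cc2)cc1` is a tetrazole, a five-membered ring of N5, C9, N4, N8 and N6 in which the new N5-N6 bond closes the ring; N5 now bears C9, N6 and the methyl group, C9 bears the aryl group as its one substituent outside the ring, and the formal charges of the azide are gone. On geometries from B3LYP-D3(BJ)/def2-SVP throughout: electronic energies in the gas phase, with barriers from the reactant at its lowest located minimum. This step's barrier reads 13.0 kcal/mol at B3LYP-D3(BJ)/def2-SVP and 13.7 kcal/mol at B3LYP-D3(BJ)/def2-TZVP, a move by +0.7 kcal/mol. Eight of ten of the 355 steps of its class computed alike show a move between -0.5 kcal/mol and +0.7 kcal/mol, with a median of -0.1 kcal/mol: this step lies at the upper edge of that span. A small median move, -0.1 kcal/mol: on a next step of this class computed alike allow for 0.8 kcal/mol around the barrier at B3LYP-D3(BJ)/def2-SVP with the median added: so near the sum came to the barrier at B3LYP-D3(BJ)/def2-TZVP in eight of ten or more of these steps. Tried on this step: 12.9 kcal/mol expected, 13.7 kcal/mol found at B3LYP-D3(BJ)/def2-TZVP: off by 0.8 kcal/mol, inside the allowance.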